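`C/[N:9]=[C:4](\N)[O:1][C:2](=O)O`

A paper quotes one barrier for a step like this one: how far, and which way, is it corrected between two kinds of energy, and what margin do I keep on a further step?

At the saddle point the bonds change in a ring of four atoms, C2, O1, C4 and N9, and these atoms belong to this reaction: `C/[N:9]=[C:4](\N)[O:1][C:2](=O)O>>C[N:9]([C:2](=O)O)[C:4](N)=[O:1]`. In this step a carbon-nitrogen bond forms, a carbon-oxygen bond breaks, a carbon-oxygen single bond becomes a double bond and a carbon-nitrogen double bond becomes a single bond; the steps of its class, steps that start from one molecule, taken from two public data sets and computed anew, all share this pattern of bonds between the same elements. Of a structure only the changing bonds, and which of them have an atom in common, decide on membership; 9 non-hydrogen atoms is the largest member's size.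

Take the reactant from its drawing. C4 carries an amino group and is double-bonded to N9, and N9 carries a methyl group. C4 also holds O1 by a single bond. O1 links C4 to C2, and C2 carries a carbonyl oxygen and a hydroxyl group. The reactant is an open chain, and along that chain C4 and O1 stand between N9 and C2.

Four bonds take part. C2-N9 forms and C2-O1 breaks. C4-O1 rises to a double bond, and C4-N9 drops to a single bond.

In the product N9 has C2 as its new neighbour and bears three single bonds to carbon. O1 is now the carbonyl oxygen of C4, and C2 is joined to the rest of the molecule through N9 alone.

Measured from the minimum at the reactant end of the path, the two barriers share one level, B3LYP-D3(BJ)/def2-SVP, which also gave geometries and harmonic frequencies; the gas counts as ideal, 1 atm, 298.15 K; in this class one molecule passes through the saddle point. From electronic to Gibbs free energy a barrier adds three changes: zero-point energy, thermal enthalpy, and entropy times minus the temperature. This step has an electronic barrier of 19.5 kcal/mol; in free energy it stands at 18.9 kcal/mol: a correction of -0.6 kcal/mol. 46 steps counted for the class: a median correction of -1.9 kcal/mol, four in five between -3.6 kcal/mol and -0.4 kcal/mol; this step's correction lies inside that range. With 1.9 kcal/mol taken off, the electronic barrier met the barrier in free energy within 1.7 kcal/mol in at least four of five counted steps; the same serves for a further step of the class. Applied here the rule yields 17.6 kcal/mol, the calculation 18.9 kcal/mol; that leaves 1.3 kcal/mol, which is inside the margin.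

How often such an estimate holds was counted on some computed cases of the class; for further cases it may hold less often.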